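Faced with `FC(F)(F)c1ccc([N:7]=[N+:6]=[N-:2])cc1.C/[CH:9]=[CH:1]\OC(F)(F)F>>C[C@@H:9]1[N:7](c2ccc(C(F)(F)F)cc2)[N:6]=[N:2][C@@H:1]1OC(F)(F)F`, the forecaster thought of a poor match in energy between the azide and the carbon-carbon double bond. The step drawn here, read from left to right, is a 1,3-dipolar cycloaddition of an azide to an alkene. Partner A is `[N-:2]=[N+:6]=[N:7]c1ccc(C(F)(F)F)cc1`, which bears N2, N6 and N7, and partner B is `C/[CH:9]=[CH:1]\OC(F)(F)F`, which bears C1 and C9. In the drawing, N7 carries the aryl ring with its trifluoromethyl group, N6 is the central nitrogen, and N2 is the terminal one. C1 carries the trifluoromethoxy group through its oxygen, and C9 carries the methyl group. N7-C9 and N2-C1 are the two new bonds, and they close a five-membered ring.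

The forecaster reasoned that inductive withdrawal by the trifluoromethoxy group would largely cancel the donation from its oxygen lone pairs. It reasoned that the double bond would then be neither strongly nucleophilic nor strongly electrophilic. The trifluoromethyl group on the aryl ring should lower the acceptor orbital of the azide, and that should help somewhat. The forecaster expected the barrier from the complex to include the cost of tying two molecules into one. For the two forming bonds, the forecaster argued from polarity. Any nucleophilic character of the double bond should reside on C9, the carbon remote from the oxygen. The forecaster mistook N7 for the more electrophilic end, which in an azide is the terminal nitrogen, and supposed N7 to have positive character reinforced by the electron-poor aryl ring. On that premise, N7-C9 should be the shorter forming bond at the transition state, and N2-C1 should be the longer. With the azide only partly bent, the transition state should stand midway along the path.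

In the calculation, along the path the bonds change in one stage. The transition state has a single imaginary frequency of 399i cm-1. What follows is free energy (low modes after Grimme, 1 M) at ωB97M-V/def2-TZVP on geometries from B3LYP-D3(BJ)/def2-SVP in the gas phase, with each barrier counted from the complex of the two partners, wherever nothing else is named. The step as a whole comes out at a -18.5 kcal/mol reaction energy between the minima at the two ends of the path, in free energy (low modes after Grimme, 1 M) at ωB97M-V/def2-TZVP//B3LYP-D3(BJ)/def2-SVP in the gas phase. Bending the two molecules into their transition-state geometries carries a price: the electronic distortion energy of partner A at B3LYP-D3(BJ)/def2-SVP in the gas phase, 23.7 kcal/mol, is larger than that of partner B, 9.8 kcal/mol. Against this price stands an electronic interaction energy of -17.7 kcal/mol between the two distorted partners at the transition state at B3LYP-D3(BJ)/def2-SVP in the gas phase. One measure of the climb is a 15.7 kcal/mol barrier above the separated molecules, in electronic energy at B3LYP-D3(BJ)/def2-SVP in the gas phase. A second measure of the climb is a 28.9 kcal/mol barrier above the complex of the two partners, in free energy (low modes after Grimme, 1 M) at ωB97M-V/def2-TZVP//B3LYP-D3(BJ)/def2-SVP in the gas phase. The blind forecast of 28.0 kcal/mol for the barrier in free energy (low modes after Grimme, 1 M) above the complex of the two partners at ωB97M-V/def2-TZVP//B3LYP-D3(BJ)/def2-SVP in the gas phase lies 0.9 kcal/mol under the calculated value and counts as a hit.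

The geometry comes next, beginning at the aryl-bearing nitrogen, where the optimised structure has N7-C9 measuring 2.18 Å at the transition state. The forecast of 2.15 Å for N7-C9 is 0.03 Å shorter than the calculated value and counts as a hit. At the terminal nitrogen, the same structure shows N2-C1 measuring 2.09 Å. The forecast of 2.35 Å for N2-C1 is 0.26 Å longer than the calculated value. The guess that N7-C9 would be the shorter forming bond does not hold. The finished ring has N7-C9 measuring 1.47 Å at the product end of the path and N2-C1 measuring 1.47 Å. The motion across the saddle point divides its stretching between the new bonds: N7-C9 makes up 39% of the stretching of the two forming bonds in the imaginary mode, and N2-C1 makes up 61% of the stretching of the two forming bonds in the imaginary mode.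

How far have the bonds come at this point? Charges are IAO charges and bond orders are Wiberg bond orders in the IAO basis, at B3LYP-D3(BJ)/def2-SVP. For the new bonds, the bond order of N7-C9 at the transition state, 0.31, is smaller than that of N2-C1, 0.38. Among the bonds already present in the two molecules, the calculation has an N7-N6 bond order of 1.37 at the transition state, a C9-C1 bond order of 1.47 and an N2-N6 bond order of 2.08. N7-C9 has covered 33% of the way to its product bond order, and N2-C1 has covered 39% of the way to its product bond order. On average the two forming bonds stand at 36% of their change in bond order. The blind forecast that the transition state would be central does not hold: this is an early transition state.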